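What has to change in `N/[CH:8]=[C:7](/O)C[C:1](=O)[OH:6]` to reach `N[C@@H:8]([OH:6])[C@:7]1(O)C[C:1]1=O`? Two bonds form, C1-C7 and C8-O6. One bond, C1-O6, breaks. C7-C8, drawn double in the reactant, drops to a single bond in the product. Read from the drawn structures, the hydroxyl oxygen O6 leaves the acid carbon C1 and ends on C8, while C1 becomes attached to C7. C1 and C7 already share a methylene neighbour, so the product holds a ring of three carbons.

What shape does the passage take? At the saddle point the reacting atoms form a ring of four atoms. The saddle point and the minima on both sides of it were optimised at B3LYP-D3(BJ)/def2-SVP in the gas phase; any other level named below is a single point on those geometries.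

Three things are open. How high is the climb? How far from the reactant does the product lie in energy? And how does each answer depend on the level that is asked?

A convention has to be fixed before any energy can be read: unless something else is named, an energy here is an electronic energy at B3LYP-D3(BJ)/def2-SVP in the gas phase, and a barrier is counted from the minimum at the reactant end of the path.

Now the height. On the geometries optimised at B3LYP-D3(BJ)/def2-SVP, the saddle point's and those of the minima on both sides, the barrier in electronic energy above the minimum at the reactant end of the path in the gas phase comes to 83.0 kcal/mol at B3LYP-D3(BJ)/def2-SVP, 84.5 kcal/mol at M06-2X/def2-TZVP and 82.7 kcal/mol at ωB97M-V/def2-TZVP.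

Next, the energy of the product minimum against the reactant minimum. The geometry's own level yields a reaction energy of 50.3 kcal/mol in electronic energy between the minima at the two ends of the path at B3LYP-D3(BJ)/def2-SVP in the gas phase. The first set of single points returns a reaction energy of 46.4 kcal/mol in electronic energy between the minima at the two ends of the path at M06-2X/def2-TZVP//B3LYP-D3(BJ)/def2-SVP in the gas phase. From the second set comes a reaction energy of 47.1 kcal/mol in electronic energy between the minima at the two ends of the path at ωB97M-V/def2-TZVP//B3LYP-D3(BJ)/def2-SVP in the gas phase.

What remains is the distance of each single-point barrier from that of the geometry's own level, taken in the same sequence of levels. For the first of them, going from B3LYP-D3(BJ)/def2-SVP to M06-2X/def2-TZVP//B3LYP-D3(BJ)/def2-SVP, in electronic energy in the gas phase, raises the barrier, counted from the minimum at the reactant end of the path, by 1.5 kcal/mol. For the second, going from B3LYP-D3(BJ)/def2-SVP to ωB97M-V/def2-TZVP//B3LYP-D3(BJ)/def2-SVP, in electronic energy in the gas phase, moves the barrier, counted from the minimum at the reactant end of the path, by 0.3 kcal/mol, which counts as about the same.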